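Groups as drawn in `C[C:8]1=[CH:7][S:4][C:9](C)(C)[CH:6]=[CH:5]1>>C/[C:8]([CH:7]=[S:4])=[CH:5]/[CH:6]=[C:9](C)C`: two methyl groups sit on C9, the ring atom bonded to S4, and one methyl group sits on C8; C7, C5 and C6 each carry one hydrogen. The step drawn here, read from left to right, is a six-electron ring opening of a 2H-thiopyran, in which the bond from sulfur to the saturated ring carbon breaks, to an open-chain thiocarbonyl compound with a cis middle double bond. The reactant is a six-membered ring of S4, C7, C8, C5, C6 and C9, with double bonds at C8-C7 and C6-C5. S4-C9 breaks. S4-C7 rises to a double bond, and C9-C6 rises to a double bond. C5-C8 also rises to a double bond. C8-C7 drops to a single bond, and C6-C5 drops to a single bond. In the open chain S4 is a terminal atom bonded to C7 alone, and C9 is the other chain end. Gas phase, electronic energies, barriers from the reactant at its lowest located minimum; the geometries come from B3LYP-D3(BJ)/def2-SVP. This step's barrier is 24.0 kcal/mol at B3LYP/def2-SVP and 24.2 kcal/mol at B3LYP-D3(BJ)/def2-SVP: it moves by +0.2 kcal/mol. The median move among 290 steps of its class computed alike is +0.1 kcal/mol; eight of ten of those steps lie between -0.1 kcal/mol and +0.5 kcal/mol: this step lies inside that span. A small median move, +0.1 kcal/mol: the allowance is what to mind; what carries over to a next step computed alike is the barrier at B3LYP/def2-SVP plus the class's median, with an allowance of 0.4 kcal/mol, as an estimate of the barrier at B3LYP-D3(BJ)/def2-SVP: it held in eight of ten or more of these steps. If nothing is added, this step's barrier at B3LYP/def2-SVP is 0.2 kcal/mol off the one at B3LYP-D3(BJ)/def2-SVP; counting the median in, the sum is 24.1 kcal/mol, the distance 0.1 kcal/mol: within the allowance. The 290 steps counted include this step. This step's barrier is better taken from ωB97M-V/def2-TZVP, which on the same geometries gives 32.4 kcal/mol.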